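The forecaster pictured a single cyclic motion on seeing `C1CC1[CH2:6][O:5][CH2:3][CH3:1]`. It reasoned that two carbon-hydrogen bonds and a carbon-oxygen bond should be given up in large part before the new bond between the two hydrogens could repay anything. It expected the two hydrogens to be pressed close within the ring of reacting atoms, and it expected that to be costly. The forecaster judged the cyclopropyl group on C6 to be a spectator, and it thought the ethyl side would behave like any simple alkyl end of an ether. The barrier should therefore exceed that of an ordinary retro-ene reaction, the forecaster concluded. It reasoned that the bonds to hydrogen would have to stretch a long way before the hydrogens came within bonding distance. The saddle point was therefore expected to come late, with C1-H1 strongly stretched and H1-H6 expected close to its final length.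

What do the drawn structures fix? The whole change is `C1CC1[CH2:6][O:5][CH2:3][CH3:1]>>[CH2:1]=[CH2:3].[H][H].C1CC1[CH:6]=[O:5]`. C1-H1 breaks, C6-H6 breaks and C3-O5 breaks, while H1-H6 forms. C1-C3 rises to a double bond in `C=C`, and O5-C6 rises to a double bond in `O=CC1CC1`. The reacting atoms make a ring of six atoms at the transition state.

How long is the new bond at the saddle point? The optimised structure has an H1-H6 distance of 0.94 Å at the transition state, to be set beside an H1-H6 distance of 0.76 Å at the product end of the path. On this distance, the blind forecast of 0.95 Å for H1-H6 at the transition state was 0.01 Å too long, which counts as a hit.

How stretched is the bond from which H1 departs? It starts from a C1-H1 distance of 1.10 Å at the reactant end of the path, and the saddle point shows a C1-H1 distance of 1.45 Å at the transition state. The forecast of 1.50 Å for C1-H1 was 0.05 Å too long, which counts as a hit.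

What of the other two breaking bonds? In the reactant the calculation finds a C3-O5 distance of 1.41 Å at the reactant end of the path and a C6-H6 distance of 1.11 Å. At the top of the path stand a C3-O5 distance of 2.11 Å at the transition state and a C6-H6 distance of 1.49 Å.

What does all this cost? A convention has to be known before any energy: what follows is electronic energy at ωB97M-V/def2-TZVP on geometries from B3LYP-D3(BJ)/def2-SVP in the gas phase wherever nothing else is named, with each barrier counted from the minimum at the reactant end of the path. The climb comes out as a barrier in electronic energy above the minimum at the reactant end of the path at ωB97M-V/def2-TZVP//B3LYP-D3(BJ)/def2-SVP in the gas phase that comes to 78.9 kcal/mol. Concerning that height, the blind forecast of 78.0 kcal/mol for the barrier in electronic energy above the minimum at the reactant end of the path at ωB97M-V/def2-TZVP//B3LYP-D3(BJ)/def2-SVP in the gas phase was 0.9 kcal/mol too low, which counts as a hit. Between the ends of the path lies a reaction energy in electronic energy between the minima at the two ends of the path at ωB97M-V/def2-TZVP//B3LYP-D3(BJ)/def2-SVP in the gas phase that comes to 36.9 kcal/mol.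

Does the path pause anywhere? In the calculation the path has a single stage, and along the path C6-H6 and C1-H1 change together.

Where on the path does the saddle point sit? Lengths alone do not say how much bonding is left, and a measure is needed: by bond order is meant the Wiberg bond order in the IAO basis, by charge the IAO charge, at B3LYP-D3(BJ)/def2-SVP. For the new bond, H1-H6 stands at 48% of its change in bond order at the transition state. For the two bonds to hydrogen that are given up, C1-H1 stands at 60% of its change in bond order and C6-H6 stands at 60% of its change in bond order. For the link between the ethyl carbon and oxygen, C3-O5 stands at 67% of its change in bond order. Over the set, on average the four forming and breaking bonds stand at 59% of their change in bond order, with a synchronicity of 0.94 at the transition state. As to the position of the saddle point, the blind forecast that the transition state would be late does not hold: the saddle point is central.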